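`FC(F)(F)c1cccc([N:8]=[N+:5]=[N-:1])c1.CS(=O)(=O)[C:6]#[N:9]`

The bonds to make are N8-C6 and N1-N9, in this reaction: `FC(F)(F)c1cccc([N:8]=[N+:5]=[N-:1])c1.CS(=O)(=O)[C:6]#[N:9]>>CS(=O)(=O)[c:6]1[n:8](-c2cccc(C(F)(F)F)c2)[n:5][n:1][n:9]1`. The step drawn here, read from left to right, is a 1,3-dipolar cycloaddition of an organic azide to a cyano group. What are the two molecules? On the left you have an aryl azide, a chain of three nitrogens, N8, N5 and N1. N8 is bonded to a benzene ring, N5 stands in the middle of the chain with the formal plus charge, and N1 is the end atom with the formal minus charge. That benzene ring carries a trifluoromethyl group meta to N8. The partner is methanesulfonyl cyanide: C6 is triple-bonded to N9 and singly bonded to the sulfur of a methylsulfonyl group, and that sulfur carries two oxygens and a methyl group. Which atoms meet? You join the two ends of the azide chain to the two atoms of the cyano group, N8 to C6 and N1 to N9. And what has to be broken? You lose no link between two atoms outright: C6-N9, drawn triple in the cyanide, and N5-N1 both become bonds of the new ring. That ring is a five-membered tetrazole of C6, N8, N5, N1 and N9, free of formal charges; in it N8 bears the aryl ring and C6 the methylsulfonyl group. Both barriers start from the separated molecules; B3LYP-D3(BJ)/def2-SVP, gas phase, is the level of geometries, harmonic frequencies and energies alike; in this class two molecules meet at the saddle point. A barrier with zero-point energy is the electronic barrier plus the change in the energy that vibrations retain at absolute zero. On this step a correction of +0.8 kcal/mol links the electronic barrier, 9.5 kcal/mol, to the barrier with zero-point energy, 10.3 kcal/mol. 31 of this class's steps give a median correction of +0.9 kcal/mol; their middle four fifths span +0.7 kcal/mol to +1.1 kcal/mol; the step told here lies inside that range. With 0.9 kcal/mol added, the electronic barrier met the barrier with zero-point energy within 0.2 kcal/mol in at least four of five counted steps; the same serves for a further step of the class. Checked on this step itself: 10.4 kcal/mol from the rule, 10.3 kcal/mol from the calculation, a distance of 0.1 kcal/mol, inside the margin.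

How often such an estimate holds was counted on some computed cases of the class; for further cases it may hold less often.

B3LYP-D3(BJ)/def2-SVP puts this step's electronic barrier too low: on the same geometries ωB97M-V/def2-TZVP gives 17.5 kcal/mol.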